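`N[c:1]1[n:6][o:7][cH:8][c:3]1N`

Two ring bonds have to go: C3-C1 breaks and C8-O7 breaks. The starting material `Nc1conc1N`, with labels `N[c:1]1[n:6][o:7][cH:8][c:3]1N`, is a five-membered ring built from C1, N6, O7, C8 and C3. C1 and C3 each bear an amino group, and C8 bears a hydrogen. Cutting the ring at these two places leaves two fragments. One holds C3 and C8, and in it C3-C8 is drawn as a triple bond: this is `C#CN`. The other holds C1, N6 and O7 in a chain, drawn with a triple bond from C1 to N6, a positive formal charge on N6 and a negative one on O7: this is `NC#[N+][O-]`. No new bond forms between the fragments, so the step is a plain splitting of one molecule into two. At the saddle point the reacting atoms form a ring of five atoms.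

The saddle point and the minima on both sides of it were optimised at B3LYP-D3(BJ)/def2-SVP in the gas phase; the other levels are single points on those geometries. How high is the barrier for this splitting, and by how much does the number move from one level to the next? As to the convention, barriers are counted from the minimum at the reactant end of the path; unless something else is named they are given in electronic energy, in the gas phase, at B3LYP-D3(BJ)/def2-SVP.

The calculation gives the following barriers: on the geometries optimised at B3LYP-D3(BJ)/def2-SVP, the saddle point's and those of the minima on both sides, the barrier in electronic energy above the minimum at the reactant end of the path in the gas phase comes to 94.4 kcal/mol at B3LYP/def2-SVP, 100.8 kcal/mol at M06-2X/def2-TZVP, 102.8 kcal/mol at ωB97M-V/def2-TZVP and 94.4 kcal/mol at B3LYP-D3(BJ)/def2-SVP.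

What does each level say about the energy of the two fragments against the ring? At the geometry's own level the calculation gives a reaction energy of 84.6 kcal/mol in electronic energy between the minima at the two ends of the path at B3LYP-D3(BJ)/def2-SVP in the gas phase. With the dispersion term left out it gives a reaction energy of 83.0 kcal/mol in electronic energy between the minima at the two ends of the path at B3LYP/def2-SVP//B3LYP-D3(BJ)/def2-SVP in the gas phase. The next functional gives a reaction energy of 86.1 kcal/mol in electronic energy between the minima at the two ends of the path at M06-2X/def2-TZVP//B3LYP-D3(BJ)/def2-SVP in the gas phase. The third gives a reaction energy of 90.6 kcal/mol in electronic energy between the minima at the two ends of the path at ωB97M-V/def2-TZVP//B3LYP-D3(BJ)/def2-SVP in the gas phase.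

Now the shifts of the barrier against the geometry's own level, in the same order. As for the dispersion term, at B3LYP-D3(BJ)/def2-SVP, in electronic energy, the D3(BJ) dispersion term moves the barrier, counted from the minimum at the reactant end of the path, by 0.0 kcal/mol, which counts as about the same. According to the calculation, going from B3LYP-D3(BJ)/def2-SVP to M06-2X/def2-TZVP//B3LYP-D3(BJ)/def2-SVP, in electronic energy in the gas phase, raises the barrier, counted from the minimum at the reactant end of the path, by 6.4 kcal/mol. For the remaining level, going from B3LYP-D3(BJ)/def2-SVP to ωB97M-V/def2-TZVP//B3LYP-D3(BJ)/def2-SVP, in electronic energy in the gas phase, raises the barrier, counted from the minimum at the reactant end of the path, by 8.4 kcal/mol.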